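The forecaster had the structures, the list of bonds that change, the level and the medium in front of it, and no number of the calculation. The reaction it looked at is drawn like this: `C=C(C)[C:6]([OH:8])=[CH2:11].[CH3:1][CH2:10][OH:2]>>[CH2:1]=[CH2:10].C=C(C)[C:6](=[O:8])[CH3:11].[OH2:2]`. Here partner A is `[CH3:1][CH2:10][OH:2]`, which bears C1, O2, H1 and C10, and partner B is `C=C(C)[C:6](=[CH2:11])[OH:8]`, which bears H8, C6, O8 and C11.

Which bonds are in play? O8-H8 breaks and O2-H8 forms. C1-H1 breaks and H1-C11 forms, and C10-O2 breaks as well. C10-C1 rises to a double bond, C6-O8 rises to a double bond, and C6-C11 drops to a single bond. Two bonds form and three break, and the reacting atoms make up a ring of eight atoms at the transition state.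

What should such a step cost? The forecaster reasoned that the carbon-oxygen bond of a primary alcohol was strong. It reasoned that two hydrogen shifts with costs of their own had to push that cleavage. The hydroxyl group on partner B should give up its proton readily, and the neighbouring double bond should help the incipient carbonyl a little. The forecaster concluded that the loss of the carbon-oxygen bond would be roughly paid back by turning the enol into a ketone. It judged the barrier from these costs and helps.

Where should H8 stand at the transition state? The forecaster reasoned that protonating the leaving oxygen was what enabled the cleavage. H8 should therefore lie roughly midway between O8 and O2 and lean slightly toward O2.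

And the transition state as a whole? With the two sides close in energy and the bond changes synchronous, it should sit centrally between reactants and products.

How high does the step climb? Energies are given in electronic energy at ωB97M-V/def2-TZVP//B3LYP-D3(BJ)/def2-SVP in the gas phase, unless something else is named, and a barrier is counted from the separated molecules. The overall change comes with a reaction energy of 5.2 kcal/mol in electronic energy between the separate, relaxed molecules of the two sides at ωB97M-V/def2-TZVP//B3LYP-D3(BJ)/def2-SVP in the gas phase. In the calculation, with the saddle point and the minima on both sides kept as optimised at B3LYP-D3(BJ)/def2-SVP, the barrier in electronic energy above the separated molecules in the gas phase comes to 42.6 kcal/mol at B3LYP-D3(BJ)/def2-SVP, 56.4 kcal/mol at M06-2X/def2-TZVP and 54.6 kcal/mol at ωB97M-V/def2-TZVP. The blind forecast of 50.0 kcal/mol for the barrier in electronic energy above the separated molecules at ωB97M-V/def2-TZVP//B3LYP-D3(BJ)/def2-SVP in the gas phase lies 4.6 kcal/mol under the calculated value.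

What do the two partners pay to reach that point? The 58.2 kcal/mol of electronic energy to distort partner A, the 59.9 kcal/mol of electronic energy to distort partner B and the electronic interaction energy of -75.5 kcal/mol between them add up to the barrier of 42.6 kcal/mol in electronic energy above the separated molecules at B3LYP-D3(BJ)/def2-SVP in the gas phase. Between the two partners, the electronic distortion energy of partner A at B3LYP-D3(BJ)/def2-SVP in the gas phase, 58.2 kcal/mol, is smaller than that of partner B, 59.9 kcal/mol.

What kind of motion crosses the saddle point? The structure there has a single imaginary frequency of 1176i cm-1, and the path runs in one stage. Within that mode, of the stretching of the several forming and breaking bonds in the imaginary mode, H1-C11 makes up 43%. Beside it, of the stretching of the several forming and breaking bonds in the imaginary mode, C1-H1 makes up 42%.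

Where does H8 stand? For the bond that H8 makes to O2, the optimised structure has O2-H8 measuring 0.97 Å at the product end of the path and O2-H8 measuring 1.08 Å at the transition state. The forecast of 1.18 Å for O2-H8 is 0.10 Å longer than the calculated value and counts as a hit. For the bond that H8 gives up at O8, the path shows O8-H8 measuring 0.98 Å at the reactant end of the path and O8-H8 measuring 1.39 Å at the transition state. The forecast of 1.24 Å for O8-H8 is 0.15 Å shorter than the calculated value.

What of the other hydrogen and the leaving oxygen? H1 crosses from C1 to C11. Its old bond appears as C1-H1 measuring 1.10 Å at the reactant end of the path and C1-H1 measuring 1.32 Å at the transition state. Its new bond appears as H1-C11 measuring 1.51 Å and H1-C11 measuring 1.10 Å at the product end of the path. The carbon-oxygen bond of the alcohol comes in with C10-O2 measuring 1.43 Å at the reactant end of the path and C10-O2 measuring 1.92 Å at the transition state.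

Does charge pass between the partners? Bond orders are Wiberg bond orders in the IAO basis and charges are IAO charges, at B3LYP-D3(BJ)/def2-SVP. In this account, partner A has given up 0.05 e of charge at the transition state, and partner B has taken up 0.05 e of charge at the transition state. The oxygen that receives H8 appears as O2 with a charge of -0.51 e at the reactant end of the path and O2 with a charge of -0.56 e at the transition state.

How far has each bond come at the saddle point? Set side by side, the bond order of O2-H8 at the transition state, 0.59, is larger than that of H1-C11, 0.36. Along the path, along the path O2-H8 and O8-H8 change together, and along the path C1-H1 and H1-C11 change together. For H8, O2-H8 has covered 68% of the way to its product bond order at the transition state, and O8-H8 has covered 68% of the way to its product bond order. For H1, C1-H1 has covered 45% of the way to its product bond order, and H1-C11 has covered 37% of the way to its product bond order. At the leaving oxygen, C10-O2 has covered 55% of the way to its product bond order. The bond changes are less synchronous than the forecaster expected, with H8 further along than H1. Over the whole ring, on average the several forming and breaking bonds stand at 55% of their change in bond order. The blind forecast that the transition state would be central holds: the saddle point is central.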